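On seeing the structures, the forecaster thought of a shift of one carbon from a nitrogen to a carbon. What does anyone need to know first? Only what the drawings show. The reactant is `[H]/N=[C:4](\C)[N:3](N)[C:2](N)=[CH2:6]` and the product is `[H]/N=[C:4](\C)[CH2:6]/[C:2](N)=[N:3]/N`. Between the two pictures, C4-C6 forms and N3-C4 breaks. N3-C2 rises to a double bond. C2-C6 drops to a single bond. The reacting atoms N3, C4, C6 and C2 make a ring of four atoms at the saddle point.

How high should such a barrier be? The forecaster reasoned that a four-centre shift of a carbon group would be costly, because the migrating carbon could not bond well to both partners at once. It reasoned further that the amino groups would make C6 nucleophilic, and that C4 would act as an electrophilic carbon once its bond to nitrogen stretched. The forecaster concluded that this polar character should bring the barrier below that of a bare hydrocarbon shift.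

How long should the two changing bonds be? The forecaster expected the old bond to nitrogen to be markedly stretched but not gone. It expected the new bond to carbon to be only partly made and the longer of the two, since bond making to the softer carbon was thought to come later. The forecaster pictured both bonds about equally far changed, so it expected a central transition state.

Whose numbers answer these questions, and of what kind are they?

Bond orders (Wiberg, IAO basis) and IAO charges are ours, at B3LYP-D3(BJ)/def2-SVP on the geometries of the RGD1 data set. The saddle point and the energies are that set's own: electronic energies at B3LYP-D3/TZVP in the gas phase, each side as the set optimised it. The set assigned the saddle point to this reaction with a trained classifier, and it reports no path followed from it at a DFT level.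

What has to be known next is the geometry of the four-membered ring. The calculation gives C4-C6 at 1.83 Å and N3-C4 at 1.57 Å at the transition state. Lengths alone do not say what each contact is worth as a bond. For that the calculation gives C4-C6 with a bond order of 0.63 and N3-C4 with a bond order of 0.75. The other two ring bonds appear as N3-C2 with a bond order of 1.46 and C2-C6 with a bond order of 1.07.

How far has each bond changed between the reactant and the product pictures? On the shares: C4-C6 has made 64% of its change in bond order, and N3-C4 has made 32% of its change in bond order. On the two compared: at the transition state, N3-C4 is less advanced than C4-C6. So the guess that bond making would come later does not hold, and the two bonds are less evenly advanced than the forecaster pictured. On their mean: the two forming and breaking bonds have made 48% of their change in bond order on average at the transition state. The calculation also gives a synchronicity of 0.67 at the transition state.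

Where does the charge sit in the ring? The calculation gives a charge of 0.26 e on C4 at the transition state, a charge of -0.06 e on N3 and a charge of -0.43 e on C6.

Only now the energies. How high is the saddle point? The calculation gives a barrier of 40.1 kcal/mol above the reactant. What separates the two sides? The calculation gives a reaction energy of -15.6 kcal/mol. And the way back? For that the calculation gives a reverse barrier of 55.7 kcal/mol above the product.

The verdicts remain, item by item. On the forming bond: the blind forecast of 2.15 Å for C4-C6 at the transition state came out 0.32 Å too long. On the breaking bond: the forecast of 1.95 Å for N3-C4 came out 0.38 Å too long. On the height: the blind forecast of 33.0 kcal/mol for the barrier came out 7.1 kcal/mol too low. On the position of the saddle point: the blind forecast that the transition state would be central holds: this is a central transition state.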